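A chemist handed this step gets a drawing and little else, and so did the forecaster: it could see the structures and the bonds that change, and it could see no number from the calculation. The drawing is `[CH3:9][OH:1].C/[N:8]=[CH:5]/CC1OCCO1>>[CH2:9]=[O:1].C[NH:8][CH2:5]CC1OCCO1`. As drawn, from left to right, this step is an uncatalysed transfer of two hydrogens from an alcohol to an imine. Partner A is `[CH3:9][OH:1]`, which bears O1, H9, H1 and C9, and partner B is `C/[N:8]=[CH:5]/CC1OCCO1`, which bears C5 and N8.

Start with what the structures themselves say. In partner A, H9 is bonded to C9 and H1 is bonded to O1. Partner B has a carbon-nitrogen double bond between C5 and N8, with a methyl group on N8 and a methylene group on C5. That methylene group leads to a five-membered ring with two oxygens, and the ring is untouched in the product. Two bonds must form, H9-C5 and H1-N8, and two must break, H9-C9 and O1-H1. As drawn, C9-O1 rises to a double bond and C5-N8 drops to a single bond.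

The forecaster pictured O1, H1, N8, C5, H9 and C9 in one cyclic arrangement. The forecaster reasoned that the two groups on the imine would be weak donors and that neither end would be strongly activated. It also thought that the smallest possible alcohol would give the developing carbonyl no extra help. The forecaster argued that a transfer with no acid or metal to shuttle the proton should be costly because two hydrogens must migrate through a cyclic arrangement. From that the forecaster reasoned its way to a figure for the barrier. The forecaster reasoned that losing the two hydrogens from the alcohol should be offset by saturating the carbon-nitrogen double bond, so the transition state should sit near the middle of the path. The forecaster reasoned that H1 should have gone further across than H9 because it would be lighter (a mistake, as both hydrogens have the same mass) and would travel between two electronegative atoms. It guessed a length for each forming bond, with H1-N8 the shorter of the two.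

Now to the computed structure. The saddle point carries a single imaginary frequency of 1036i cm-1, and the path runs in one stage.

Take the carbon end of the transfer. The optimised structure has an H9-C5 distance of 1.53 Å at the transition state. The forecast of 1.45 Å for H9-C5 was 0.08 Å too short, which counts as a hit. Next comes an H9-C5 distance of 1.12 Å at the product end of the path. For the bond that H9 leaves, the calculation has an H9-C9 distance of 1.11 Å at the reactant end of the path and an H9-C9 distance of 1.28 Å at the transition state.

Move over to the nitrogen end. Here the saddle point shows an H1-N8 distance of 1.13 Å. The forecast of 1.25 Å for H1-N8 was 0.12 Å too long. The finished amine has an H1-N8 distance of 1.02 Å at the product end of the path. The old bond to oxygen shows an O1-H1 distance of 0.98 Å at the reactant end of the path and an O1-H1 distance of 1.38 Å at the transition state.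

Lengths alone leave open how far each bond has come, and for that question charges are IAO charges and bond orders are Wiberg bond orders in the IAO basis, at B3LYP-D3(BJ)/def2-SVP. Comparing the two forming bonds, the bond order of H1-N8 at the transition state, 0.62, is larger than that of H9-C5, 0.32. Comparing the two breaking bonds, the bond order of O1-H1 at the transition state, 0.28, is smaller than that of H9-C9, 0.60. The two heavy-atom bonds in the middle of the change show a bond order of 1.32 for C9-O1 at the transition state and a bond order of 1.41 for C5-N8. Put on a common footing, H9-C5 stands at 35% of its change in bond order, and H1-N8 stands at 64% of its change in bond order. On the same footing, H9-C9 stands at 37% of its change in bond order, and O1-H1 stands at 66% of its change in bond order. On average the four forming and breaking bonds stand at 50% of their change in bond order. The same structure has a synchronicity of 0.81 at the transition state. On the place of the saddle point along the path, the blind forecast that the transition state would be central holds: the saddle point is central.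

The moving hydrogens also appear in the vibration that carries the step across. Of the stretching of the four forming and breaking bonds in the imaginary mode, O1-H1 makes up 35%. Of the stretching of the four forming and breaking bonds in the imaginary mode, H9-C5 makes up 29%.

Charge is the next thing a chemist would check. Partner A has taken up 0.04 e of charge at the transition state, and partner B has given up 0.04 e of charge at the transition state. The imine nitrogen carries a charge of -0.24 e on N8 at the reactant end of the path and a charge of -0.29 e on N8 at the transition state.

Then comes the cost of all this. Unless something else is named, an energy here is an electronic energy at ωB97M-V/def2-TZVP on geometries from B3LYP-D3(BJ)/def2-SVP in the gas phase, and a barrier is counted from the complex of the two partners. Getting each molecule into shape is the obvious bill, and the electronic distortion energy of partner B at B3LYP-D3(BJ)/def2-SVP in the gas phase, 10.3 kcal/mol, is smaller than that of partner A, 63.9 kcal/mol. Paying against that bill is an electronic interaction energy of -55.5 kcal/mol between the two distorted partners at the transition state at B3LYP-D3(BJ)/def2-SVP in the gas phase. On the orbital side, the gap from the HOMO of partner B to the LUMO of partner A at B3LYP-D3(BJ)/def2-SVP, 8.1 eV, is larger than the gap from the HOMO of partner A to the LUMO of partner B at B3LYP-D3(BJ)/def2-SVP, 7.2 eV.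

The medium gets a check in continuum solvent. Going from the gas phase to a conductor-like polarizable continuum model of acetonitrile at B3LYP-D3(BJ)/def2-SVP, in electronic energy, raises the barrier, counted from the separated molecules, by 1.4 kcal/mol. Going from the gas phase to the SMD (solvation model based on density) continuum model of toluene at B3LYP-D3(BJ)/def2-SVP, in electronic energy, moves the barrier, counted from the separated molecules, by 0.1 kcal/mol, which counts as about the same.

For the overall balance of the step, the calculation has a 5.7 kcal/mol reaction energy in electronic energy between the minima at the two ends of the path at ωB97M-V/def2-TZVP//B3LYP-D3(BJ)/def2-SVP in the gas phase.

That leaves the barrier itself, taken across several methods. The barrier in electronic energy above the complex of the two partners in the gas phase, always with the saddle point and the minima on both sides as optimised at B3LYP-D3(BJ)/def2-SVP, comes to 32.5 kcal/mol at B3LYP-D3(BJ)/def2-SVP, 33.6 kcal/mol at B3LYP-D3(BJ)/6-31G(d), 30.9 kcal/mol at PBE0-D3(BJ)/def2-SVP, 36.3 kcal/mol at ωB97X-D/def2-TZVP and 38.0 kcal/mol at ωB97M-V/def2-TZVP. The blind forecast of 38.0 kcal/mol for the barrier in electronic energy above the complex of the two partners at ωB97M-V/def2-TZVP//B3LYP-D3(BJ)/def2-SVP in the gas phase was exactly right, which counts as a hit.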